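Both reactants are five-membered rings of one carbon and four nitrogens. In the propyl member, `CCC[c:4]1[n:1][n:3][n:5](C)[n:8]1`, a propyl group sits on C4 and a methyl group on N5. The trifluoromethyl member, `C[n:5]1[n:3][n:1][c:4](C(F)(F)F)[n:8]1`, has the same ring and the same methyl group, with a trifluoromethyl group on C4. The reaction as drawn is `CCC[c:4]1[n:1][n:3][n:5](C)[n:8]1>>CCC[C:4]#[N+:8][N-:5]C.[N:1]#[N:3]`. C4-N1 and N5-N3 break, N1 and N3 leave as dinitrogen, and C4, N8 and N5 remain as an open chain. The one change between the members sits on C4, an atom of the bond C4-N1 that breaks.

What should this change do to the barrier? The forecaster pictured C4 becoming more positive and more in need of donation along the path. A propyl group should relieve that demand through its carbon-carbon and carbon-hydrogen bonds, and a trifluoromethyl group should aggravate it by pulling density from C4. The forecaster expected the propyl member to have the lower barrier. The forecaster expected a gap of limited size between the two barriers, and it reasoned that the group would act only inductively.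

Energies are given in electronic energy at ωB97M-V/def2-TZVP//B3LYP-D3(BJ)/def2-SVP in the gas phase, unless something else is named, and a barrier is counted from the minimum at the reactant end of the path. The order of the two members: the blind forecast that the propyl member would have the lower barrier holds: the barrier in electronic energy above the minimum at the reactant end of the path at ωB97M-V/def2-TZVP//B3LYP-D3(BJ)/def2-SVP in the gas phase for the trifluoromethyl member, 52.6 kcal/mol, is higher than that for the propyl member, 50.7 kcal/mol. The blind forecast of 3.0 kcal/mol for the gap by which the propyl member would lie below the other, both barriers taken in electronic energy above the minimum at the reactant end of the path at ωB97M-V/def2-TZVP//B3LYP-D3(BJ)/def2-SVP in the gas phase, came out 1.1 kcal/mol too large, which counts as a hit.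

What does the change on C4 do to the barrier? Going from the propyl group to the trifluoromethyl group, the barrier in electronic energy above the minimum at the reactant end of the path at ωB97M-V/def2-TZVP//B3LYP-D3(BJ)/def2-SVP in the gas phase of the trifluoromethyl member lies 1.9 kcal/mol above that of the propyl member. Beside that stand a barrier for the propyl member of 43.9 kcal/mol in electronic energy above the minimum at the reactant end of the path at B3LYP-D3(BJ)/def2-SVP in the gas phase and a barrier for the trifluoromethyl member of 45.1 kcal/mol in electronic energy above the minimum at the reactant end of the path at B3LYP-D3(BJ)/def2-SVP in the gas phase.

Where on the path does each transition state lie? Bond orders are Wiberg bond orders in the IAO basis and charges are IAO charges, at B3LYP-D3(BJ)/def2-SVP. In the calculation, the transition state is late in both members.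

How far has C4-N1, the bond at the changed carbon, come? The share of its change in bond order that C4-N1 has made at the transition state of the propyl member, 62%, and that at the transition state of the trifluoromethyl member, 62%, are about the same.

And N5-N3, the bond at the nitrogen with the methyl group? The share of its change in bond order that N5-N3 has made at the transition state of the trifluoromethyl member, 80%, is larger than that at the transition state of the propyl member, 73%.

Where does each path end, once the ring has opened and dinitrogen has left? The reaction energy in electronic energy between the minima at the two ends of the path at ωB97M-V/def2-TZVP//B3LYP-D3(BJ)/def2-SVP in the gas phase for the propyl member, 25.8 kcal/mol, and that for the trifluoromethyl member, 25.3 kcal/mol, are about the same.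

How is charge spread over the reacting atoms at the two transition states? The carbon that carries the change comes up for inspection here. The charge on C4 at the transition state of the propyl member, 0.10 e, is more positive than that at the transition state of the trifluoromethyl member, -0.02 e. The nitrogen with the methyl group shows -0.18 e on N5 at the transition state of the propyl member, beside -0.16 e on N5 at the transition state of the trifluoromethyl member. Then come the two atoms of the departing dinitrogen. The charge on N3 at the transition state of the propyl member, -0.06 e, is more negative than that at the transition state of the trifluoromethyl member, -0.02 e. The charge on N1 at the transition state of the propyl member, -0.07 e, is more negative than that at the transition state of the trifluoromethyl member, -0.01 e.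

Does the charge on N1 at the transition state go along with the barrier here?

In this pair the lower barrier in electronic energy above the minimum at the reactant end of the path at ωB97M-V/def2-TZVP//B3LYP-D3(BJ)/def2-SVP in the gas phase goes with the more negative charge on N1 at the transition state.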